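At the reactant end of the path stand two molecules, the alkyne `C#CC` and the sulfenic acid `OSc1ccc(C(F)(F)F)cc1`. With labels on the reacting atoms, the step is drawn as `C[C:4]#[CH:8].FC(F)(F)c1ccc([S:2][OH:7])cc1>>C[C:4](=[CH2:8])[S@:2](c1ccc(C(F)(F)F)cc1)=[O:7]`. The step drawn here, read from left to right, is a syn addition of a sulfenic acid to an alkyne over five centres, giving the vinyl sulfoxide.

In the alkyne, C4 carries the methyl group and C8 is the terminal carbon, joined to C4 by the triple bond. In the acid, S2 carries the aryl ring with its trifluoromethyl group and is joined to O7, and O7 holds H7. On the product side, the former H7 is bonded to C8, S2 is bonded to C4, and O7 remains on S2 as the oxygen of the sulfoxide, with S2-O7 now drawn as a double bond. C4 and C8 share a double bond there. So two bonds form, C8-H7 and C4-S2, and one breaks, O7-H7. The drawing leaves open where the transition state lies, how high it stands and how the three changes are spaced along the path.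

What follows is electronic energy at B3LYP-D3(BJ)/def2-SVP in the gas phase wherever nothing else is named, with each barrier counted from the complex of the two partners. Charges are IAO charges and bond orders are Wiberg bond orders in the IAO basis. The atoms to look at are H7, on O7, and C8, then S2 and C4. 2% into the stretch of the path in which the bonds change, the electronic energy at B3LYP-D3(BJ)/def2-SVP in the gas phase stands at 6.6 kcal/mol above the complex of the two partners; C8-H7 is 1.83 Å long (bond order 0.08), C4-S2 is 2.80 Å long (0.05), O7-H7 is 0.99 Å long (0.77).

Where does the transition state lie? The transition state is reached at 44% of the stretch of the path in which the bonds change.

How high does it stand? In the calculation the climb comes to a barrier of 17.5 kcal/mol at B3LYP-D3(BJ)/def2-SVP in the gas phase, in electronic energy, above the complex of the two partners. Beside it stands a barrier of 21.5 kcal/mol at ωB97M-V/def2-TZVP//B3LYP-D3(BJ)/def2-SVP in the gas phase, in electronic energy, above the complex of the two partners.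

How far have the three bonds changed at that saddle point? The three forming and breaking bonds have made 42% of their change in bond order at the transition state, on average: by that measure (under 40% early, over 60% late) it is central; where it lies on the way, in per cent of the stretch, is another measure.

H7 leaves O7 and ends on C8, so the pair to ask about is O7-H7 and C8-H7. Do these two bonds change one after the other, or together? Along the path O7-H7 and C8-H7 change together. And how do the two stand at the transition state? O7-H7 and C8-H7 are about equally far along at the transition state.

Where along the stretch does each of the three bonds pass the midpoint of its change? C8-H7 reaches half of its change at 45% of the stretch of the path in which the bonds change; O7-H7 reaches half of its change at 45% of that stretch; C4-S2 reaches half of its change at 50% of that stretch. Along the path the bonds change in one stage.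

Turn now to H7, C8, S2 and C4 once more, this time at a point on the product side of the transition state. 73% into the stretch of the path in which the bonds change, the electronic energy at B3LYP-D3(BJ)/def2-SVP in the gas phase stands at 3.9 kcal/mol above the complex of the two partners; C8-H7 is 1.12 Å long (bond order 0.83), C4-S2 is 2.25 Å long (0.61), O7-H7 is 1.75 Å long (0.10). The path goes on beyond the point at 73% of that stretch: the energy there is still 17.1 kcal/mol above the minimum at the product end of the path. The calculation finds a reaction energy of -13.2 kcal/mol at B3LYP-D3(BJ)/def2-SVP in the gas phase, in electronic energy, between the minima at the two ends of the path.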